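`FC(F)(F)c1ccc([N:7]=[N+:9]=[N-:6])cc1.C[C:1]#[C:3]Br`

Notes for later: one cycloaddition, eleven azides. Start with what is drawn. The alkyne is the same throughout, `C[C:1]#[C:3]Br`, and both of its triple-bonded carbons react: C1 carries the methyl group and C3 carries the bromine. The azide chain runs N7, N9, N6. N9 sits in the middle, N6 at the open end bears nothing, and the group that varies sits directly on N7. So every change between members is one bond away from a reacting atom.

The shared change, read off `FC(F)(F)c1ccc([N:7]=[N+:9]=[N-:6])cc1.C[C:1]#[C:3]Br>>C[c:1]1[n:6][n:9][n:7](-c2ccc(C(F)(F)F)cc2)[c:3]1Br`: two bonds form, N7-C3 and N6-C1. The three nitrogens and the two alkyne carbons end up in one five-membered ring, a triazole with bromine on C3, methyl on C1 and the varied group on N7. That places the varied group on the ring nitrogen right beside the carbon that holds the bromine.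

Now sort the members by the atom bonded to N7. Five have a ring carbon there, the phenyl members: 4-(trifluoromethyl)phenyl, 3-fluorophenyl, 4-chlorophenyl, 4-fluorophenyl and 2-chlorophenyl. In the last of these, `[N-:6]=[N+:9]=[N:7]c1ccccc1Cl`, chlorine stands on the ring carbon next to the one bonded to N7. Five have a saturated carbon there: isopropyl, tert-butyl, allyl, methoxymethyl and (trimethylsilyl)methyl. That carbon bears three methyl groups in `CC(C)(C)[N:7]=[N+:9]=[N-:6]`, and in `C[Si](C)(C)C[N:7]=[N+:9]=[N-:6]` a methylene links N7 to the silicon. One member has silicon itself on N7, `C[Si](C)(C)N=[N+]=[N-]`.

Open questions. How high is the climb for each member? Do these three groups sort the barriers? How far have the two new bonds come at the saddle point? And which other quantity changes along with the barrier?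

Before any numbers: unless something else is named, an energy here is an electronic energy at ωB97M-V/def2-TZVP on geometries from B3LYP-D3(BJ)/def2-SVP in the gas phase, and a barrier is counted from the separated molecules. Across all eleven the calculation gives a range of 4.2 kcal/mol between the lowest and the highest value of the barrier in electronic energy above the separated molecules at ωB97M-V/def2-TZVP//B3LYP-D3(BJ)/def2-SVP in the gas phase in the series. One member marks the span: the highest barrier in electronic energy above the separated molecules at ωB97M-V/def2-TZVP//B3LYP-D3(BJ)/def2-SVP in the gas phase in the series is 23.2 kcal/mol, for the trimethylsilyl member. Its relative with the methylene link comes with a barrier of 19.6 kcal/mol in electronic energy above the separated molecules at ωB97M-V/def2-TZVP//B3LYP-D3(BJ)/def2-SVP in the gas phase for the (trimethylsilyl)methyl member. Inside the phenyl group, the barrier in electronic energy above the separated molecules at ωB97M-V/def2-TZVP//B3LYP-D3(BJ)/def2-SVP in the gas phase for the 3-fluorophenyl member, 21.5 kcal/mol, and that for the 4-chlorophenyl member, 21.2 kcal/mol, are about the same. Now pairs across the groups. The barrier in electronic energy above the separated molecules at ωB97M-V/def2-TZVP//B3LYP-D3(BJ)/def2-SVP in the gas phase for the methoxymethyl member, 19.9 kcal/mol, is lower than that for the 4-fluorophenyl member, 21.1 kcal/mol. The barrier in electronic energy above the separated molecules at ωB97M-V/def2-TZVP//B3LYP-D3(BJ)/def2-SVP in the gas phase for the isopropyl member, 20.0 kcal/mol, is lower than that for the 4-(trifluoromethyl)phenyl member, 21.4 kcal/mol. The barrier in electronic energy above the separated molecules at ωB97M-V/def2-TZVP//B3LYP-D3(BJ)/def2-SVP in the gas phase for the allyl member, 20.2 kcal/mol, is higher than that for the 2-chlorophenyl member, 19.0 kcal/mol. The tert-butyl azide still needs its own entry, and the calculation puts it at a barrier of 22.1 kcal/mol in electronic energy above the separated molecules at ωB97M-V/def2-TZVP//B3LYP-D3(BJ)/def2-SVP in the gas phase for the tert-butyl member.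

Next the saddle point itself, and a note on the terms for it: the charges are IAO charges and the bond orders are of Wiberg's kind, in the IAO basis, at B3LYP-D3(BJ)/def2-SVP. Where along the path does it sit? The transition state is early in all eleven members. Which new bond has come further when silicon stands on N7? N7-C3 has made 24% of its change in bond order at the transition state of the trimethylsilyl member, and N6-C1 has made 22% of its change in bond order. At the transition state of the trimethylsilyl member, N7-C3 and N6-C1 are about equally far along. Same question for a phenyl member: N7-C3 has made 20% of its change in bond order at the transition state of the 4-(trifluoromethyl)phenyl member, and N6-C1 has made 23% of its change in bond order. N6-C1 and N7-C3 are about equally far along at the transition state of the 4-(trifluoromethyl)phenyl member. And for a member with a saturated carbon on N7: N7-C3 has made 22% of its change in bond order at the transition state of the isopropyl member, and N6-C1 has made 19% of its change in bond order. N7-C3 and N6-C1 are about equally far along at the transition state of the isopropyl member.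

Charges, one atom at a time. N7 carries the varied group, so look there, with silicon directly attached and then one methylene away. The optimised structures have a charge of -0.42 e on N7 at the transition state of the trimethylsilyl member, beside a charge of -0.17 e on N7 at the transition state of the (trimethylsilyl)methyl member. Then N6, the open end of the chain, which bonds to C1. Three members to start: a charge of -0.19 e on N6 at the transition state of the trimethylsilyl member, a charge of -0.18 e on N6 at the transition state of the tert-butyl member and a charge of -0.17 e on N6 at the transition state of the isopropyl member. Three more from the other members: a charge of -0.15 e on N6 at the transition state of the methoxymethyl member, a charge of -0.15 e on N6 at the transition state of the 4-fluorophenyl member and a charge of -0.14 e on N6 at the transition state of the 2-chlorophenyl member. Does the charge on N6 at the transition state go along with the barrier here?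

Among the eleven members, in nine of the eighteen pairs that differ in both, the lower barrier in electronic energy above the separated molecules at ωB97M-V/def2-TZVP//B3LYP-D3(BJ)/def2-SVP in the gas phase goes with the more negative charge on N6 at the transition state, in the other nine with the less negative: the two do not go one way together; in sixteen further pairs the barrier differs though that charge does not.

Now the reaction energies, group by group. The list opens with a reaction energy for the 4-(trifluoromethyl)phenyl member of -71.5 kcal/mol in electronic energy between the separate, relaxed molecules of the two sides at ωB97M-V/def2-TZVP//B3LYP-D3(BJ)/def2-SVP in the gas phase, a reaction energy for the 3-fluorophenyl member of -71.7 kcal/mol in electronic energy between the separate, relaxed molecules of the two sides at ωB97M-V/def2-TZVP//B3LYP-D3(BJ)/def2-SVP in the gas phase and a reaction energy for the 4-chlorophenyl member of -72.3 kcal/mol in electronic energy between the separate, relaxed molecules of the two sides at ωB97M-V/def2-TZVP//B3LYP-D3(BJ)/def2-SVP in the gas phase. Next come a reaction energy for the 4-fluorophenyl member of -72.8 kcal/mol in electronic energy between the separate, relaxed molecules of the two sides at ωB97M-V/def2-TZVP//B3LYP-D3(BJ)/def2-SVP in the gas phase and a reaction energy for the 2-chlorophenyl member of -74.9 kcal/mol in electronic energy between the separate, relaxed molecules of the two sides at ωB97M-V/def2-TZVP//B3LYP-D3(BJ)/def2-SVP in the gas phase. On the saturated side, the branched groups give a reaction energy for the isopropyl member of -77.0 kcal/mol in electronic energy between the separate, relaxed molecules of the two sides at ωB97M-V/def2-TZVP//B3LYP-D3(BJ)/def2-SVP in the gas phase and a reaction energy for the tert-butyl member of -73.9 kcal/mol in electronic energy between the separate, relaxed molecules of the two sides at ωB97M-V/def2-TZVP//B3LYP-D3(BJ)/def2-SVP in the gas phase. The two groups with a methylene on N7 and a further carbon or oxygen behind it give a reaction energy for the allyl member of -77.4 kcal/mol in electronic energy between the separate, relaxed molecules of the two sides at ωB97M-V/def2-TZVP//B3LYP-D3(BJ)/def2-SVP in the gas phase and a reaction energy for the methoxymethyl member of -76.1 kcal/mol in electronic energy between the separate, relaxed molecules of the two sides at ωB97M-V/def2-TZVP//B3LYP-D3(BJ)/def2-SVP in the gas phase. The silicon pair closes the list, with a reaction energy for the (trimethylsilyl)methyl member of -79.6 kcal/mol in electronic energy between the separate, relaxed molecules of the two sides at ωB97M-V/def2-TZVP//B3LYP-D3(BJ)/def2-SVP in the gas phase and a reaction energy for the trimethylsilyl member of -69.7 kcal/mol in electronic energy between the separate, relaxed molecules of the two sides at ωB97M-V/def2-TZVP//B3LYP-D3(BJ)/def2-SVP in the gas phase. Does the reaction energy go along with the barrier here?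

Among the eleven members, in thirty-two of the thirty-three pairs that differ in both, the lower barrier in electronic energy above the separated molecules at ωB97M-V/def2-TZVP//B3LYP-D3(BJ)/def2-SVP in the gas phase goes with the lower reaction energy between the separate, relaxed molecules of the two sides, in the other one with the higher; in one further pair the barrier differs though the reaction energy does not.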